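`[N-:3]=[N+:5]=[O:7].COC[CH:6]=[CH2:8]>>COC[C@@H:6]1[O:7][N:5]=[N:3][CH2:8]1`

`[N-:3]=[N+:5]=[O:7].CC(C)(C)[CH:6]=[CH2:8]>>CC(C)(C)[C@H:6]1[O:7][N:5]=[N:3][CH2:8]1`

The pair shown is made of two reactions of a single class: each time, from left to right as drawn, a 1,3-dipolar cycloaddition of nitrous oxide to an alkene.

Same in both reactions: the left-hand side holds nitrous oxide, with N3 as its terminal nitrogen, N5 as its central nitrogen and O7 as its oxygen, and an alkene whose double bond joins C6 to the methylene end C8. The right-hand side of each holds one product, a five-membered ring running C6, O7, N5, N3, C8 and back to C6. O7-C6 forms and N3-C8 forms, two new bonds. O7-N5 drops to a single bond, and C6-C8 drops to a single bond. The formal charges on N3 and N5 are gone. The one group that changes sits on C6: methoxymethyl in the methoxymethyl member, tert-butyl in the tert-butyl member. On both sides it stands directly on C6, an atom whose bonds change: an alkene carbon on the left, the ring carbon bonded to O7 on the right.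

Lower means further towards the negative; at 1.0 kcal/mol or less apart, two reaction energies are too close to call; only the medium changes; the reaction energies stay electronic and at B3LYP-D3(BJ)/def2-SVP; one definition serves both members: right-hand side less left-hand side, taken between the separate, relaxed molecules of the two sides; in the solvent model no structure is relaxed again: reactants and products stand as optimised in the gas phase.

In the gas phase, -10.0 kcal/mol is computed as the reaction energy of the methoxymethyl member, -10.6 kcal/mol as that of the tert-butyl member: a difference of 0.6 kcal/mol, too close to call.

The reaction energies in a conductor-like polarizable continuum model of toluene are -11.0 kcal/mol (the methoxymethyl member) and -12.1 kcal/mol (the tert-butyl member); the tert-butyl member's reaction energy is the lower of the two, by 1.1 kcal/mol.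

The tert-butyl member's reaction energy less the methoxymethyl member's equals the energy of an exchange on paper, in which the tert-butyl member's reaction runs forwards and the methoxymethyl member's backwards.

Between the gas phase and the conductor-like model of toluene the shifts in reaction energy are -1.0 kcal/mol for the methoxymethyl member, -1.5 kcal/mol for the tert-butyl member: the difference goes from -0.6 kcal/mol to -1.1 kcal/mol, a change of 0.5 kcal/mol.

For this class the count runs over 242 pairs, which draw on 211 reactions: a reaction energy shifts by 1.0 kcal/mol in the median, a difference by 0.3 kcal/mol (sizes only); eight in ten differences change by 0.6 kcal/mol at most; of 177 pairs with a lower member in the gas phase, that member is still the lower in the conductor-like model of toluene in 166, the other one in none, and the call is too close in 11; the pairs counted for the class include this pair.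

For one more pair from the class, the difference in the gas phase serves as the estimate in the conductor-like model of toluene, to within 0.6 kcal/mol eight times out of ten; in 166 of the 177 ranked pairs the lower member stays the same; for a single reaction energy the median shift is 1.0 kcal/mol: at least twice a difference's 0.3 kcal/mol; agreement between the two settings is counted; the accuracy of the continuum model is a separate matter.

This pair: a change of 0.5 kcal/mol in the difference, within the 0.6 kcal/mol that covers eight pairs in ten; in the gas phase no lower member can be named, while in the conductor-like model of toluene the tert-butyl member lies lower.

How often such an estimate holds was counted on some computed cases of the class; for further cases it may hold less often.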